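`C1CCC([C:3]2=[CH:6][CH:5]=[CH:1][CH2:9][S:2]2)C1`

S2-C9 is the one bond that breaks in `C1CCC([C:3]2=[CH:6][CH:5]=[CH:1][CH2:9][S:2]2)C1>>C1CCC([C:3](=[S:2])/[CH:6]=[CH:5]\[CH:1]=[CH2:9])C1`; every other change is a change of order between atoms already joined.

As drawn, from left to right, this step is a six-electron ring opening of a 2H-thiopyran, in which the bond from sulfur to the saturated ring carbon breaks, to an open-chain thiocarbonyl compound with a cis middle double bond.

What does the reactant hold at these atoms? Its six ring atoms run S2, C3, C6, C5, C1, C9 and back to S2. S2 is a ring sulfur with two single bonds, one to C3 and one to C9. C3 carries the cyclopentyl ring and is double-bonded to C6, which bears one hydrogen. C5 and C1 share the other ring double bond, with one hydrogen on each. C5-C6 is a single bond between these two double bonds. C9-C1 is a single bond too, joining C1 to the methylene carbon C9, which bears two hydrogens.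

Which bond orders change along the ring? S2-C3 rises to a double bond, and C9-C1 rises to a double bond. C6-C3 drops to a single bond, and C1-C5 drops to a single bond. C5-C6 rises to a double bond.

What do the two ends of the broken bond bear in the product? S2 is a terminal sulfur, bonded to C3 alone. C9 is a methylene end, bonded to C1 alone. The six atoms of the former ring form an open chain from S2 to C9.

Harmonic frequencies, geometries and energies all come from B3LYP-D3(BJ)/def2-SVP; an ideal gas, 1 atm, 298.15 K; both barriers are heights above the reactant at its lowest located minimum; throughout this class one molecule passes through the saddle point.

From electronic to Gibbs free energy a barrier adds three changes: zero-point energy, thermal enthalpy, and entropy times minus the temperature.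

-0.7 kcal/mol: that is the correction of this step, whose barrier is 26.9 kcal/mol in electronic energy and 26.2 kcal/mol in free energy.

The median of the corrections over 290 counted steps of this class is -1.6 kcal/mol; between -2.0 kcal/mol and -1.2 kcal/mol lie four of five; the step told here lies over that range.

On a further step of the class take 1.6 kcal/mol off the electronic barrier and keep a margin of 0.4 kcal/mol: that held in at least four of five counted steps.

Tried on this step: 26.9 kcal/mol with 1.6 kcal/mol taken off comes to 25.3 kcal/mol; the calculation gives 26.2 kcal/mol: 0.9 kcal/mol off, outside the margin.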